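The step as drawn is `CCC(=O)[N-:9][N+:8](C)=[CH2:1].N#CC[C:7]#[CH:2]>>CCC(=O)[N:9]1[N:8](C)[CH2:1][CH:2]=[C:7]1CC#N`. As drawn, from left to right, this step is a 1,3-dipolar cycloaddition of an azomethine imine to an alkyne. Two bonds have to be made, C1-C2 and N9-C7, and no pair of bonded atoms is parted. C1-N8 drops to a single bond, and C2-C7 drops to a double bond. The left side holds two molecules. In the azomethine imine `[CH2:1]=[N+:8](C)[N-:9]C(=O)CC`, a double bond joins C1 to N8 and a single bond joins N8 to N9, with a formal positive charge on N8 and a formal negative charge on N9. C1 is a methylene end with two hydrogens, N8 carries a methyl group, and N9 carries a propanoyl group through its carbonyl carbon. The alkyne `[CH:2]#[C:7]CC#N` is terminal: C2 bears one hydrogen, and C7 bears a cyanomethyl group. The right side holds one molecule, `CCC(=O)[N:9]1[C:7](CC#N)=[CH:2][CH2:1][N:8]1C`, which has no formal charges. It contains a five-membered ring with two adjacent nitrogen atoms and one carbon-carbon double bond. In that ring N9 is joined to N8, N8 to C1, C1 to C2, C2 to C7 and C7 to N9. By reaction energy is meant the difference between the separate, relaxed molecules of the two sides; one set of geometries, optimised at B3LYP-D3(BJ)/def2-SVP, serves both levels; the comparison is of electronic energies in the gas phase. From B3LYP-D3(BJ)/def2-SVP to ωB97M-V/def2-TZVP this step's reaction energy goes from -69.3 kcal/mol to -68.0 kcal/mol, a shift of +1.3 kcal/mol. Over 137 counted steps of this class, the shift has its median at +1.7 kcal/mol; +0.7 kcal/mol to +2.8 kcal/mol holds eight of ten; this step, one of those counted, lies inside that span. As to a further step of the class, add 1.7 kcal/mol to the value at B3LYP-D3(BJ)/def2-SVP, and the result estimates its reaction energy at ωB97M-V/def2-TZVP, with a margin of 1.1 kcal/mol, that span's farthest reach from its median; that margin is on the change of level alone. For this step the rule yields -69.3 kcal/mol plus 1.7 kcal/mol, that is -67.6 kcal/mol; at ωB97M-V/def2-TZVP the calculation gives -68.0 kcal/mol; the difference, 0.4 kcal/mol, is inside the margin.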